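The bonds to be made and broken are all in this drawing: `[nH]1[c:4]([nH:6]c(cc1=O)NNc1cc(C)c(cc1)C)=[O:7].C[OH:2]>>c1c(NNc2ccc(C)c(c2)C)[n:6][c:4]([nH]c1=O)[OH:7].C[OH:2]`. O7-H2 and H6-O2 form; N6-H6 and H2-O2 break. The step is a proton shift from a nitrogen to the oxygen of the carbonyl group beside it, with methanol carrying the proton.

Let us read the surroundings off the board. The substrate has a six-membered ring with two nitrogens in it. H6 sits on N6, one of those ring nitrogens. N6 is bonded to C4, and C4 carries O7 as its carbonyl oxygen. The other neighbour of C4 in the ring is the second nitrogen, which bears a hydrogen of its own. The other ring neighbour of N6 is a carbon that carries the nitrogen-nitrogen chain out to the dimethylphenyl ring. In the methanol, O2 bears H2 and a methyl group. In the product, O7 bears the former H2, O2 bears the former H6, and N6 bears no hydrogen.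

So the oxygen of the methanol has to give away one hydrogen and take up another. What do we want to know? How far does H6 sit from N6 and from O2 at the transition state? How far does H2 sit from O2 and from O7?

Our yardstick for the bonds that break is N6-H6 measuring 1.02 Å at the reactant end and H2-O2 measuring 0.97 Å at the path's reactant end. For the bonds that form, the yardstick is O7-H2 measuring 1.00 Å at the product end and H6-O2 measuring 0.97 Å at the path's end. Between the nitrogen and the two oxygens, the calculation places O7-H2 at 1.39 Å and H6-O2 at 1.12 Å and N6-H6 at 1.42 Å and H2-O2 at 1.09 Å at the saddle point.

How much bonding does each hydrogen share with its two neighbours? The bond orders are of Wiberg's kind, computed with GFN2-xTB. Around H6 we count a bond order of 0.28 for N6-H6 at the saddle and a bond order of 0.57 for H6-O2. Around H2 we count a bond order of 0.58 for H2-O2 and a bond order of 0.25 for O7-H2. And what of C4, which joins the carbonyl oxygen to the ring nitrogen? At C4 we count a bond order of 1.27 for C4-N6 and a bond order of 1.39 for C4-O7.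

Now we come to the energies, and one convention first: barriers count from the complex of the two partners, as gas-phase free energy (low modes after Grimme, 1 atm and 298 K). A neural network potential named OrbMol v2 provided structures and energies. The potential stands in for ωB97M-V with def2-TZVPD. Every electronic energy holds a correction from a small network trained on related steps at the potential's target DFT level. How high is the saddle point? For this shift through the methanol, the calculation comes to a barrier of 13.1 kcal/mol. And where do the two sides of the step lie? Here we have a 4.9 kcal/mol reaction energy from start to end of the path, with the products still together as one complex. A single arrangement and conformer of the partners was followed, and a lower one is not ruled out. The correction enters the electronic energy only, and the thermal terms are the potential's own.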